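In `C/[N:3]=[CH:9]/[CH:2]=[CH:8]\[O:1][C:6](=O)c1c(F)c(F)c(F)c(F)c1F>>C[N:3](/[CH:9]=[CH:2]\[CH:8]=[O:1])[C:6](=O)c1c(F)c(F)c(F)c(F)c1F` N3-C6 forms and O1-C6 breaks: these are the one bond to be made and the one bond to be broken. The step drawn here, read from left to right, is a 1,5-shift of an acyl group from oxygen to nitrogen. The reactant is a single neutral molecule, and its reacting atoms lie in an open chain, N3, C9, C2, C8 and O1, with C6 attached at the oxygen end. N3 carries a methyl group and a double bond to C9, and this end of the chain is an imine. The methyl group and C2 stand trans across that double bond. C9 bears one hydrogen and a single bond to C2. C2 and C8 each bear one hydrogen and share a double bond, with C9 and O1 cis across it. O1 joins C8 to C6 through two single bonds, and this end of the chain is an enol ester. C6 is the carbonyl carbon of the acyl group and bears a pentafluorophenyl ring, with five fluorine atoms on that ring. C6 has three neighbours on each side of the reaction: its carbonyl oxygen, the ring carbon, and O1 in the reactant or N3 in the product. Four further bonds of the chain change their order. N3-C9 drops to a single bond, C9-C2 rises to a double bond, C2-C8 drops to a single bond, and C8-O1 rises to a double bond. The product is an open-chain amide with an aldehyde group at its far end. N3 is now the amide nitrogen, bearing the methyl group, C9 and C6. N3 and C8 stand cis across the new double bond between C9 and C2, and C8 keeps its hydrogen as the aldehyde carbon, with O1 as the aldehyde oxygen. B3LYP-D3(BJ)/def2-SVP for energies, geometries and harmonic frequencies alike, an ideal gas at 298.15 K and 1 atm; in this class one molecule passes through the saddle point, and barriers count from the reactant at its lowest located minimum. The Gibbs free energy of activation is the electronic barrier plus the changes in zero-point energy and thermal enthalpy, plus the entropy term, which is minus the temperature times the change in entropy. The barrier goes from 9.7 kcal/mol in electronic energy to 11.6 kcal/mol in free energy: by +1.9 kcal/mol. The entropy term alone comes to +2.9 kcal/mol: a single molecule keeps its translation and nearly all its rotation on the way to the saddle point. Four in five of 96 counted reactions of the class show a correction from +1.2 kcal/mol to +2.5 kcal/mol, median +2.0 kcal/mol; here it lies inside that range. Among these reactions a correction of +2.0 kcal/mol brought the electronic barrier to the one in free energy, within a margin of 0.8 kcal/mol, in at least four cases in five. Here: 11.7 kcal/mol by the sum, 11.6 kcal/mol by the calculation: 0.1 kcal/mol apart, inside the margin.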